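How high is the barrier for `O=C(C(F)(F)F)[CH2:8][CH2:4][O:7][CH:1]=[O:6]>>[OH:6][CH:1]=[O:7].O=C(C(F)(F)F)[CH:8]=[CH2:4]`, and what does its transition state look like?

The forecaster pictured a ring of six atoms closing, with O6 reaching for H8 while C4-O7 would break. As drawn, from left to right, this step is an ester pyrolysis (syn elimination of an acid from a carboxylic or carbonic ester).

Before we go on with that thought, let us walk around the structure together, with a finger on each atom. Start at C1, the carbon of the formyl group. It carries O6 as its carbonyl oxygen and O7 as the oxygen of the ester link. O7 is joined to C4, a methylene carbon, and C4 is joined to C8. C8 bears H8, and it also bears a ketone carbonyl, whose carbon carries the trifluoromethyl group. From H8 across to O6 is the one gap that has to close, and that gives the ring. H8-O6 forms, while H8-C8 and C4-O7 break. On the way, C8-C4 rises to a double bond, O7-C1 rises to a double bond, and C1-O6 drops to a single bond. What leaves the ring on the right-hand side of the arrow is the acid `O=CO` and the enone `C=CC(=O)C(F)(F)F`.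

Now back to the forecaster. It reasoned that the trifluoromethyl group would make the ketone carbonyl more electron-poor and H8 more acidic. It expected the transfer of H8 to O6 to run ahead of the cleavage of C4-O7. It reasoned that a primary carbon like C4 would offer a cation no stabilisation, so C4-O7 should give way behind the hydrogen. The forecaster argued that the carbonyl on C8 should stabilise negative character there and pull the barrier down. The new double bond would also be conjugated with the ketone, and the forecaster thought that this should help the barrier too. It expected H8-O6 to be fairly short at the transition state, and C4-O7 should be stretched but still some way from broken. The forecaster concluded that the transition state would be central.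

Let us go through the calculation one distance at a time, beginning with the hydrogen on its way across. In the ester, H8 sits on C8, with an H8-C8 distance of 1.10 Å at the reactant end of the path. The saddle point has an H8-C8 distance of 1.56 Å at the transition state. Now look at where the hydrogen is going. The acid has an H8-O6 distance of 0.97 Å at the product end of the path, and the optimised saddle point has an H8-O6 distance of 1.11 Å at the transition state. The forecast of 1.25 Å for H8-O6 is 0.14 Å longer than the calculated value.

Then comes the carbon-oxygen bond on the other side of the ring. The ester shows a C4-O7 distance of 1.44 Å at the reactant end of the path, and the saddle point shows a C4-O7 distance of 1.72 Å at the transition state. The forecast of 2.02 Å for C4-O7 is 0.30 Å longer than the calculated value.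

With the geometry in hand, we can ask how high the climb is. Barriers are counted from the reactant at its lowest located minimum; unless something else is named they are given in electronic energy, in the gas phase, at ωB97M-V/def2-TZVP//B3LYP-D3(BJ)/def2-SVP. For the whole step, the calculation has a reaction energy in electronic energy between the separate, relaxed molecules of the two sides at ωB97M-V/def2-TZVP//B3LYP-D3(BJ)/def2-SVP in the gas phase that comes to 16.7 kcal/mol. For the climb to the saddle point, it arrives at a barrier in electronic energy above the reactant at its lowest located minimum at ωB97M-V/def2-TZVP//B3LYP-D3(BJ)/def2-SVP in the gas phase that comes to 40.0 kcal/mol. The blind forecast of 41.0 kcal/mol for the barrier in electronic energy above the reactant at its lowest located minimum at ωB97M-V/def2-TZVP//B3LYP-D3(BJ)/def2-SVP in the gas phase lies 1.0 kcal/mol over the calculated value and counts as a hit.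

One last question remains, and it is the look of the transition state. The path runs in one stage. To see where along that path the saddle point stands, we need a measure of bonding. Bond orders are Wiberg bond orders in the IAO basis and charges are IAO charges, at B3LYP-D3(BJ)/def2-SVP. For the three bonds that form or break, the saddle point has H8-O6 with a bond order of 0.55 at the transition state, H8-C8 with a bond order of 0.26 and C4-O7 with a bond order of 0.57. The rest of the ring shows C8-C4 with a bond order of 1.22, O7-C1 with a bond order of 1.49 and C1-O6 with a bond order of 1.42. Set each of the first three against its two ends. H8-O6 has covered 67% of the way to its product bond order, and H8-C8 has covered 72% of the way to its product bond order. C4-O7 has covered 38% of the way to its product bond order. H8-O6 is further along than C4-O7 at the transition state, and at the transition state, H8-C8 is further along than C4-O7. On average the three forming and breaking bonds stand at 59% of their change in bond order at the transition state. The blind forecast that the transition state would be central holds: this is a central transition state.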